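The question is which bonds change in the step `CC[C@@:3]1(C(F)F)[CH2:9][C:4](=O)[O:6]1>>CC[C:3](C(F)F)=[O:6].O=[C:4]=[CH2:9]`, and where its barrier stands among the steps of its class. The carbon C3 carries an ethyl group and a difluoromethyl group, with both fluorines on the carbon next to C3; its ring neighbour C9 is a methylene carbon with two hydrogens, and C4 carries the exocyclic carbonyl oxygen.

The step drawn here, read from left to right, is a [2+2] cycloreversion of a beta-lactone to a ketene and a carbonyl compound.

The reactant is one neutral molecule with no formal charges. Its ring has four members, in the sequence C3, C9, C4, O6, and the bond from O6 back to C3 closes it. C3 is a stereocentre: its four different neighbours are O6, C9, the ethyl group and the difluoromethyl group. C9 stands between C3 and C4. O6 is the ring oxygen, and with C4 and the exocyclic oxygen it makes up the ester group of the ring.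

Two bonds break: C9-C3 and O6-C4. These two ring bonds share no atom. The other two ring bonds, C9-C4 and C3-O6, also share no atom, and both stay in place: C9-C4 rises to a double bond, and C3-O6 rises to a double bond. The ring is gone and two molecules stand in its place. C3 and O6 are now the carbonyl group of the ketone `CC[C:3](=[O:6])C(F)F`, and C3 bears the ethyl group and the difluoromethyl group. C9 and C4 are now the two carbons of the ketene `[CH2:9]=[C:4]=O`, where C4 keeps its oxygen and C9 its two hydrogens.

The geometries come from B3LYP-D3(BJ)/def2-SVP; the barriers, electronic energies in the gas phase, count from the reactant at its lowest located minimum. This step's barrier is 57.0 kcal/mol at B3LYP/def2-SVP and 56.1 kcal/mol at B3LYP-D3(BJ)/def2-SVP: it moves by -0.9 kcal/mol. Eight of ten of the 161 steps of its class computed alike show a move between -1.1 kcal/mol and 0.0 kcal/mol, with a median of -0.6 kcal/mol: this step lies inside that span. Add the class's median to a barrier at B3LYP/def2-SVP: in eight of ten or more of these steps the sum lay within 0.6 kcal/mol of the barrier at B3LYP-D3(BJ)/def2-SVP; on a next step of the class allow for as much. For this step the sum is 56.4 kcal/mol and the barrier at B3LYP-D3(BJ)/def2-SVP 56.1 kcal/mol: 0.3 kcal/mol apart, within the allowance.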